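What would you think on seeing these two molecules side by side? The forecaster thought of a cycloaddition between a diene and a dienophile. Let me name the players before we go on: partner A is `CC[C:8]1=[CH:1][CH:4]=[CH:3]C1`, which bears C1, C3, C4 and C8, and partner B is `N#C/[CH:7]=[CH:5]/Cl`, which bears C5 and C7. Read the drawn structures with me. C8 carries the ethyl group and C3 carries only hydrogen. C7 carries the cyano group and C5 the chlorine. The new bonds are C8-C7 and C3-C5, and the six reacting atoms close a ring at the exo transition state.

How high did the climb look from the structures alone? The forecaster reasoned that the cyano group would pull electron density out of the dienophile, and that the ethyl group would release some into the diene. It thought that one cyano group should count as a weak activator. The forecaster argued that the exo approach should cost somewhat more than the endo one, and it guessed its barrier on that reasoning.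

Which of the two new bonds should be the shorter one at the saddle point? The forecaster reasoned that the ethyl group on C8 would lengthen the forming bond at that end. It thought that the bond from the unsubstituted end to the chlorinated carbon should be the more advanced. The forecaster expected C3-C5 to be the shorter contact and C8-C7 the longer one. And where on the path would the saddle point lie? The forecaster assumed that cycloadditions of this kind should sit midway along the reaction coordinate, so it guessed a central transition state.

Now you can turn to the calculation, geometry to begin with. The optimised saddle point has C8-C7 at 2.50 Å at the transition state. On this contact at the ethyl-bearing carbon: the forecast of 2.40 Å for C8-C7 is 0.10 Å shorter than the calculated value and counts as a hit. What about the other end of the ring? There the structure shows C3-C5 at 2.06 Å. The forecast of 2.20 Å for C3-C5 is 0.14 Å longer than the calculated value and counts as a hit.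

How far have the bonds come by then? You need a convention for that question: by bond order is meant the Wiberg bond order in the IAO basis, by charge the IAO charge, at B3LYP-D3(BJ)/def2-SVP. With it, the computed picture is that C8-C7 has made 26% of its change in bond order at the transition state, while C3-C5 has made 47% of its change in bond order. In the same measure, the two forming bonds have made 37% of their change in bond order on average. As to the place of the saddle point on the path, the blind forecast that the transition state would be central does not hold: the saddle point is early.

Charge moves between the molecules as well: partner A has given up 0.23 e of charge at the transition state, and partner B has taken up 0.23 e of charge at the transition state.

That leaves the energies, and again a convention comes in front of them: what follows is electronic energy at ωB97M-V/def2-TZVP on geometries from B3LYP-D3(BJ)/def2-SVP in the gas phase wherever nothing else is named, with each barrier counted from the separated molecules. What does it cost to bend the two molecules into shape? In the calculation, the 15.2 kcal/mol of electronic energy to distort partner A, the 14.5 kcal/mol of electronic energy to distort partner B and the electronic interaction energy of -22.1 kcal/mol between them add up to the barrier of 7.6 kcal/mol in electronic energy above the separated molecules at B3LYP-D3(BJ)/def2-SVP in the gas phase. Beyond the saddle point lies the bicyclic product, and the calculation gives a reaction energy of -33.5 kcal/mol in electronic energy between the separate, relaxed molecules of the two sides at ωB97M-V/def2-TZVP//B3LYP-D3(BJ)/def2-SVP in the gas phase. And the height of the climb itself? For this exo approach the computed result is a barrier of 13.6 kcal/mol in electronic energy above the separated molecules at ωB97M-V/def2-TZVP//B3LYP-D3(BJ)/def2-SVP in the gas phase. Set against that number, the blind forecast of 20.0 kcal/mol for the barrier in electronic energy above the separated molecules at ωB97M-V/def2-TZVP//B3LYP-D3(BJ)/def2-SVP in the gas phase lies 6.4 kcal/mol over the calculated value.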